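`C[N+:3](C)(C)[N-:7][C:6](=[O:1])[c:4]1ccccc1Cl`

A: N7 is the centre of the reactant. It bears a formal minus charge and has two neighbours: N3, with its three methyl groups and formal plus charge, and the acyl carbon C6. C6 holds O1 and the ring carbon C4, and a chlorine sits on the ring atom next to C4. The step as drawn is `C[N+:3](C)(C)[N-:7][C:6](=[O:1])[c:4]1ccccc1Cl>>C[N:3](C)C.Clc1cccc[c:4]1[N:7]=[C:6]=[O:1]`.

B: What has to change?

A: C4-N7 forms, and C4-C6 and N7-N3 break. C6-N7 rises to a double bond. The step drawn here, read from left to right, is a Curtius-type rearrangement of an N-acyl aminimide, the carbon group passing from the acyl carbon to nitrogen as the tertiary amine leaves.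

B: How high is the saddle point? Can one number name it, and from which zero is it counted?

A: Take the bare energy to begin with. The level is ωB97M-V/def2-TZVP//B3LYP-D3(BJ)/def2-SVP in the gas phase and the energies are given in electronic energy, unless something else is named; a barrier is counted from the reactant at its lowest located minimum. On that basis, the calculation gives a 34.9 kcal/mol barrier in electronic energy above the reactant at its lowest located minimum at ωB97M-V/def2-TZVP//B3LYP-D3(BJ)/def2-SVP in the gas phase.

B: And with zero-point energy?

A: The step then has a 31.1 kcal/mol barrier in electronic energy with zero-point energy above the reactant at its lowest located minimum at ωB97M-V/def2-TZVP//B3LYP-D3(BJ)/def2-SVP in the gas phase.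

B: Enthalpy next?

A: Here the step shows a 32.0 kcal/mol barrier in enthalpy above the reactant at its lowest located minimum at ωB97M-V/def2-TZVP//B3LYP-D3(BJ)/def2-SVP in the gas phase.

B: Now free energy, which brings choices of its own. Where does it stand?

A: The climb comes out as a 29.9 kcal/mol barrier in free energy (harmonic, 1 atm) above the reactant at its lowest located minimum at ωB97M-V/def2-TZVP//B3LYP-D3(BJ)/def2-SVP in the gas phase. With the low modes handled after Grimme, the step has a 30.1 kcal/mol barrier in free energy (low modes after Grimme, 1 atm) above the reactant at its lowest located minimum at ωB97M-V/def2-TZVP//B3LYP-D3(BJ)/def2-SVP in the gas phase.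

B: What is the standard state in all this?

A: It is the reference concentration or pressure to which every species in a free energy is referred. With the molar reference, the harmonic treatment gives a 29.9 kcal/mol barrier in free energy (harmonic, 1 M) above the reactant at its lowest located minimum at ωB97M-V/def2-TZVP//B3LYP-D3(BJ)/def2-SVP in the gas phase. The Grimme treatment gives a 30.1 kcal/mol barrier in free energy (low modes after Grimme, 1 M) above the reactant at its lowest located minimum at ωB97M-V/def2-TZVP//B3LYP-D3(BJ)/def2-SVP in the gas phase.

B: Back to the bare energy and the zero. What does the minimum at the end of the path give as a starting point?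

A: From that minimum the step has a 34.9 kcal/mol barrier in electronic energy above the minimum at the reactant end of the path at ωB97M-V/def2-TZVP//B3LYP-D3(BJ)/def2-SVP in the gas phase.

B: And where does the step lead?

A: The step has a reaction energy of -27.8 kcal/mol in electronic energy between the minima at the two ends of the path at ωB97M-V/def2-TZVP//B3LYP-D3(BJ)/def2-SVP in the gas phase. Its path also shows a reaction energy of -33.6 kcal/mol in electronic energy between the minima at the two ends of the path at B3LYP-D3(BJ)/def2-SVP in the gas phase.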